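How far along its path does the saddle point of this step lie, and where does that stand among steps of the same class?

Let us begin at the reactant end of the path, before any bond has started to change, and write the whole step as drawn: `O=[N+]([O-])c1cccc([C:4]#[N+:5][S-:9])c1.CS[CH:2]=[CH2:8]>>CS[C@H:2]1[S:9][N:5]=[C:4](c2cccc([N+](=O)[O-])c2)[CH2:8]1`. The step drawn here, read from left to right, is a 1,3-dipolar cycloaddition of a nitrile sulfide to an alkene.

Take the two molecules one at a time. The nitrile sulfide is `O=[N+]([O-])c1cccc([C:4]#[N+:5][S-:9])c1`. Its reacting chain is three atoms long: C4, N5 and S9. C4 is joined to N5 by a triple bond, and N5, which carries the formal positive charge, is joined by a single bond to S9, which carries the formal negative charge. S9 bears nothing beyond N5, and N5 bears nothing beyond its two neighbours in the chain. C4 bears an aryl group, a benzene ring with a nitro group meta to the ring carbon bonded to C4. The nitro group is two ring bonds away from that carbon and takes no part in the bond changes as drawn.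

The alkene is `CS[CH:2]=[CH2:8]`. Its double bond is C8-C2. C8 is a methylene end with two hydrogens. C2 bears one hydrogen and a methylsulfanyl group, so a second sulfur sits directly on a reacting carbon. That sulfur is a different atom from S9, and its bonds stay as they are.

Now read across to the product, `CS[C@H:2]1[S:9][N:5]=[C:4](c2cccc([N+](=O)[O-])c2)[CH2:8]1`. Two bonds form: C4-C8 joins the aryl-bearing carbon to the methylene end, and S9-C2 joins the terminal sulfur of the chain to the carbon with the methylsulfanyl group. No bond breaks outright. C4-N5, triple on the left, is double on the right, and C8-C2 drops to a single bond. N5 and S9 stay bonded to each other, and the formal charges are gone. The result is a five-membered ring that runs C2, S9, N5, C4, C8 and back to C2. C4 keeps its aryl group, C8 is now a ring methylene, and C2 keeps its hydrogen and its methylsulfanyl group and is a stereocentre, drawn as one configuration.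

The two new bonds, C4-C8 and S9-C2, are therefore the ones to inspect at the saddle point.

How far a bond has come means the share that it has made of its change in Wiberg bond order between the path's two ends; energies are electronic, at B3LYP-D3(BJ)/def2-SVP, in the gas phase, counted from the complex of the two partners. 11.3 kcal/mol is the barrier, -36.2 kcal/mol the reaction energy. The saddle point has C4-C8 at 2.22 Å (bond order 0.29) and S9-C2 at 3.05 Å (bond order 0.17). The 410 steps of its class, computed alike, have a median of 27% for how far the two forming bonds have come at the saddle point, and eight of ten lie between 22% and 32%; here it is 23% on the mean: this step lies at the lower edge of that span, within a point of its end. These steps split at their median reaction energy, -33.6 kcal/mol: the more downhill half has its saddle points at a median of 26%, the other half at 29%: in this class the bonds have come less far at the saddle points of the more downhill steps; this step is of the more downhill half. Beside two other classes computed alike, from the most downhill on, each with its median reaction energy and the median of how far the bonds have come at its saddle points: this step's class, 410 steps: -33.6 kcal/mol, 27%; a [2+2] cycloaddition of two ketenes to a cyclobutane-1,3-dione, 68 steps: -27.8 kcal/mol, 39%; an azide-tetrazole ring closure, 382 steps: +0.9 kcal/mol, 36%. In this step's class the bonds have come within 5 points of the class's median in eight of ten or more of the steps: so much to allow for on a next step of the class; less far the more downhill that next step is. On the same geometries the more reliable ωB97M-V/def2-TZVP gives this step a reaction energy of -46.5 kcal/mol. At ωB97M-V/def2-TZVP the median reaction energy for this step's class would be about -44 kcal/mol in place of -33.6 kcal/mol. At ωB97M-V/def2-TZVP the median reaction energy for the azide-tetrazole ring closure would be about -5 kcal/mol in place of +0.9 kcal/mol, so over half of the steps counted for it are downhill, not uphill.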